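Before any energy, what do the drawings themselves allow us to say? The diene `Br/[CH:3]=[CH:1]/[CH:2]=[CH2:8]` carries a bromine on C3, one of its two outer carbons; the other outer carbon, C8, is a bare methylene end. The aldehyde `FC(F)[CH:5]=[O:7]` carries a difluoromethyl group on C5, and O7 stands bare at the other end of the carbon-oxygen double bond. These four atoms are the ones that can join, and the drawings permit two pairings. On the ortho paths, C3-C5 forms and C8-O7 forms, as drawn in `Br/[CH:3]=[CH:1]/[CH:2]=[CH2:8].FC(F)[CH:5]=[O:7]>>FC(F)[C@H:5]1[C@H:3](Br)[CH:1]=[CH:2][CH2:8][O:7]1`: the carbon with the bromine joins the carbon with the difluoromethyl group. On the meta paths, C8-C5 forms and C3-O7 forms, as drawn in `Br/[CH:3]=[CH:1]/[CH:2]=[CH2:8].FC(F)[CH:5]=[O:7]>>FC(F)[C@@H:5]1[CH2:8][CH:2]=[CH:1][C@@H:3](Br)[O:7]1`: the bromine comes to stand on a carbon bonded to the ring oxygen.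

Each pairing has an exo and an endo path, which gives four paths from the same two molecules. The ortho products are `FC(F)[C@@H:5]1[O:7][CH2:8][CH:2]=[CH:1][C@H:3]1Br` (exo) and `FC(F)[C@H:5]1[O:7][CH2:8][CH:2]=[CH:1][C@H:3]1Br` (endo); the meta products are `FC(F)[C@@H:5]1[CH2:8][CH:2]=[CH:1][C@@H:3](Br)[O:7]1` (exo) and `FC(F)[C@@H:5]1[CH2:8][CH:2]=[CH:1][C@H:3](Br)[O:7]1` (endo). Each product is a ring of six atoms that holds O7. C1-C2 rises to a double bond; C3-C1 drops to a single bond, C2-C8 drops to a single bond and C5-O7 drops to a single bond. At each transition state the reacting atoms form a ring of six atoms.

The drawings fix which atoms meet, but they give neither a distance nor an energy, and a sceptic wants the same measures for every path before comparing anything. What separates the reacting atoms at each transition state? How high is each barrier? Can either pairing be told from the other, and can exo be told from endo?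

For the atoms and bonds of these structures, the charges are IAO charges and the bond orders are of Wiberg's kind, in the IAO basis, at B3LYP-D3(BJ)/def2-SVP. Take the distances path by path. The optimised structure of the exo ortho path has lengths of 2.13 Å for C3-C5 and 2.02 Å for C8-O7 at the transition state of the exo ortho path. The exo meta path comes with lengths of 2.01 Å for C8-C5 and 2.11 Å for C3-O7 at the transition state of the exo meta path. For the endo meta path, the calculation has lengths of 1.94 Å for C8-C5 and 2.20 Å for C3-O7 at the transition state of the endo meta path. The endo ortho path shows lengths of 2.06 Å for C3-C5 and 2.04 Å for C8-O7 at the transition state of the endo ortho path.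

How high does each path go? What follows is electronic energy at ωB97M-V/def2-TZVP on geometries from B3LYP-D3(BJ)/def2-SVP in the gas phase, with each barrier counted from the separated molecules, wherever nothing else is named. Across the four paths, in rising order of the barrier in electronic energy above the separated molecules at ωB97M-V/def2-TZVP//B3LYP-D3(BJ)/def2-SVP in the gas phase: the endo meta path, 18.4 kcal/mol, and the exo meta path, 19.3 kcal/mol, about the same; the endo ortho path, 22.6 kcal/mol, and the exo ortho path, 22.8 kcal/mol, about the same.

Can the two meta paths be told apart? The barrier in electronic energy above the separated molecules at ωB97M-V/def2-TZVP//B3LYP-D3(BJ)/def2-SVP in the gas phase of the exo meta path and that of the endo meta path lie 0.9 kcal/mol apart, which counts as about the same. On that pair, the endo meta path and the exo meta path lie too close to name a winner. What of the two pairings, taken across the endo paths? The barrier in electronic energy above the separated molecules at ωB97M-V/def2-TZVP//B3LYP-D3(BJ)/def2-SVP in the gas phase of the endo ortho path lies 4.2 kcal/mol above that of the endo meta path. And across the widest pair of names? The barrier in electronic energy above the separated molecules at ωB97M-V/def2-TZVP//B3LYP-D3(BJ)/def2-SVP in the gas phase of the endo meta path lies 4.4 kcal/mol below that of the exo ortho path.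

Distances alone leave open where each transition state stands on its path. For the exo paths, the transition state of the exo ortho path is early, and the transition state of the exo meta path is early. For the endo paths, the transition state of the endo meta path is early, and the transition state of the endo ortho path is central. Which new bond has come further on the meta paths? Here at the transition state of the endo meta path, C8-C5 is further along than C3-O7, and C8-C5 is further along than C3-O7 at the transition state of the exo meta path.

The atom to look at now is O7. The calculation has a charge of -0.41 e on O7 at the transition state of the exo ortho path, and a charge of -0.45 e on O7 at the transition state of the exo meta path. Beside them stand a charge of -0.47 e on O7 at the transition state of the endo meta path, and a charge of -0.44 e on O7 at the transition state of the endo ortho path. Does the charge on O7 go along with the barrier here?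

Among the four paths, in every pair that differs in both, the lower barrier in electronic energy above the separated molecules at ωB97M-V/def2-TZVP//B3LYP-D3(BJ)/def2-SVP in the gas phase goes with the more negative charge on O7 at the transition state; in one further pair the barrier differs though that charge does not.

Now the reaction energies. For the four products, in rising order of the reaction energy in electronic energy between the separate, relaxed molecules of the two sides at ωB97M-V/def2-TZVP//B3LYP-D3(BJ)/def2-SVP in the gas phase: the exo meta path, -39.2 kcal/mol; the endo meta path, -35.5 kcal/mol; the endo ortho path, -34.2 kcal/mol; the exo ortho path, -32.2 kcal/mol. Does the reaction energy go along with the barrier here?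

Among the four paths, in every pair that differs in both, the lower barrier in electronic energy above the separated molecules at ωB97M-V/def2-TZVP//B3LYP-D3(BJ)/def2-SVP in the gas phase goes with the lower reaction energy between the separate, relaxed molecules of the two sides.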